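Bonds to make and break in `[H]/[N:5]=[CH:9]\N.C[NH:8][CH2:1]C>>C/[N:8]=[CH:1]/C.N[CH2:9][NH2:5]`: C9-H1 and N5-H8 form, H1-C1 and H8-N8 break. A class here gathers steps in which the same bonds change; in this step a carbon-hydrogen bond forms, a hydrogen-nitrogen bond forms, a carbon-hydrogen bond breaks, a hydrogen-nitrogen bond breaks, a carbon-nitrogen single bond becomes a double bond and a carbon-nitrogen double bond becomes a single bond; its fellow members are steps that start from two molecules, from a public data set, recomputed here. For the class it counts which bonds change and which of them share an atom, nothing else in the molecules; no member has more than 9 non-hydrogen atoms.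

One molecule, `[H]/[N:5]=[CH:9]\N`, is formamidine. Its C9 carries one hydrogen and an amino group and is double-bonded to N5, and N5 carries one hydrogen of its own. The other molecule, `C[CH2:1][NH:8]C`, is the secondary amine ethylmethylamine. Its N8 carries H8 and a methyl group and is bonded to C1, a methylene carbon that carries H1, a further hydrogen and a methyl group. Both molecules are neutral as drawn, with no ring in either. The two hydrogens leave one bonded pair of atoms, C1 and N8, and arrive on another, C9 and N5: H1 goes from C1 to C9, H8 from N8 to N5. At the saddle point C9, N5, H8, N8, C1 and H1 form a ring of six atoms. C1-N8 rises to a double bond and C9-N5 drops to a single bond. The products are the imine `C/[CH:1]=[N:8]/C`, whose C1 now bears one hydrogen and a methyl group and whose N8 bears a methyl group and no hydrogen, and methanediamine, `N[CH2:9][NH2:5]`, whose C9 now bears two hydrogens and whose N5 bears two hydrogens.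

The geometries come from B3LYP-D3(BJ)/def2-SVP; the barriers, electronic energies in the gas phase, count from the separated molecules. At M06-2X/def2-TZVP this step's barrier is 45.4 kcal/mol, at ωB97M-V/def2-TZVP 46.7 kcal/mol: a move by +1.3 kcal/mol. For that change the class's median is +0.9 kcal/mol over 33 steps computed alike; eight of ten lie between -0.1 kcal/mol and +1.4 kcal/mol; this step lies inside that span. The class's median move, +0.9 kcal/mol, is smaller than the allowance, so it is the allowance that counts; take the barrier at M06-2X/def2-TZVP of a next step computed alike and add the median of its class; the barrier at ωB97M-V/def2-TZVP should lie within 1.0 kcal/mol of that: of the steps counted, eight of ten or more bear that out. This step's own two misses: 1.3 kcal/mol with nothing added, 0.4 kcal/mol with the median added (46.3 kcal/mol against 46.7 kcal/mol); the second is within the allowance. This step belongs to the 33 steps counted.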